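The ring in which the bonds change has five atoms, three nitrogens and two carbons, in the reaction `C=C[N:3]=[N+:6]=[N-:2].C[C:9](C(=O)C(F)(F)F)=[CH2:5]>>C=C[N:3]1[N:6]=[N:2][C@:9](C)(C(=O)C(F)(F)F)[CH2:5]1`. The three nitrogens belong to vinyl azide, a chain N3, N6, N2 with a positive formal charge on the central N6 and a negative one on the terminal N2. A vinyl group sits on N3. The two carbons are the double-bonded pair of an alkene. C5 is a methylene end, and C9 carries a methyl group and a carbonyl group whose carbon bears a trifluoromethyl group. At the transition state the arrangement of that carbonyl group is s-trans: its oxygen lies on the side of its bond to C9 away from the double bond C5-C9. Two bonds form: N3-C5 joins the vinyl-bearing nitrogen to the methylene end, and N2-C9 joins the terminal nitrogen to the substituted carbon. C5-C9 drops to a single bond, and N3-N6 drops to a single bond. The product has a new ring of five atoms and carries no formal charges. N3 now bears three single bonds, and C9 now bears a nitrogen beside its three carbons.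

A card (the numbers of one class's reactions, counted together) of this reaction's class rests on 35 reactions that we have computed ourselves; each is, as drawn, a 1,3-dipolar cycloaddition of an azide to an alkene; these reactions all pair an azide with 1,1-dicyanoethene or a 1,1-disubstituted alkene; where a reaction has more than one path, the card counts the one that bonds the substituted carbon of the alkene to the terminal nitrogen of the azide. All energies here are electronic, at ωB97M-V/def2-TZVP//B3LYP-D3(BJ)/def2-SVP in the gas phase, and a barrier is measured from the separated molecules. Half of the card's barriers lie under 17.1 kcal/mol, half over it; the middle eight tenths reach from 15.1 kcal/mol to 22.0 kcal/mol. The card's test on itself: each member is left out in turn and given the median of the others; the mean absolute error is 2.6 kcal/mol, and 51% of the estimates lie within two kcal/mol. Made without this reaction, the estimate is 17.1 kcal/mol. This reaction's own calculation finds a barrier of 16.7 kcal/mol. The range of eight in ten of the card's barriers has this one inside it. By 0.4 kcal/mol the estimate is too high: a miss smaller than the card's mean error, 2.6 kcal/mol. At the saddle point, eight of ten of the card's reactions show N3-C5 at 1.92 Å to 2.16 Å; estimate 2.04 Å, calculation 2.02 Å; eight of ten of the card's reactions show N2-C9 at 2.17 Å to 2.38 Å; estimate 2.25 Å, calculation 2.28 Å. Which of the two forming bonds is the longer, the estimate has right: N2-C9.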